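Two bonds have to be made in `CC(C)O[C:7](=[O:2])[CH:9]=[C:4]=[O:8].COC(=O)[CH:3]=[O:1]>>COC(=O)[C@H:3]1[O:2][C:7](OC(C)C)=[CH:9][C:4](=[O:8])[O:1]1`: O2-C3 forms and C4-O1 forms. The step drawn here, read from left to right, is a [4+2] cycloaddition of an alpha-oxoketene with a carbonyl compound to a 1,3-dioxin-4-one.

Read it like any scheme on the board, one molecule at a time. The left-hand molecule is a ketene. C4 is the ketene carbon, with a double bond to O8 and a double bond to C9. C9 carries one hydrogen and is joined to C7. C7 is the carbon of an ester carbonyl: it has a double bond to O2 and a single bond to an oxygen that carries an isopropyl group. The second molecule is an aldehyde. C3 carries one hydrogen and has a double bond to O1, and a methyl ester group sits directly on C3.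

Now count what each partner brings to the new ring. The ketene brings a chain of four atoms: O2, C7, C9 and C4. The aldehyde brings two: C3 and O1. O2, the carbonyl oxygen of the ester, bonds to C3, the aldehyde carbon. O1, the aldehyde oxygen, bonds to C4, the ketene carbon.

No bond breaks outright; the rest is a reshuffle of double bonds. O2-C7 drops to a single bond. C9-C4 drops to a single bond. C3-O1 drops to a single bond. C7-C9 rises to a double bond.

The product has a ring of six atoms, running C3, O2, C7, C9, C4, O1 and back to C3. C3 now sits between two ring oxygens and still carries its hydrogen and the methyl ester group, and it is a stereocentre as drawn. C7 keeps the isopropyl ether oxygen and is now one end of the ring double bond, with C9 at the other end. C4 keeps O8 as a carbonyl oxygen and is now joined to O1.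

So the reacting atoms bear the following: a hydrogen and the methyl ester group on C3, the isopropyl ether oxygen on C7, a hydrogen on C9, and O8 on C4. At the transition state a carbonyl group lies s-cis to the reacting double bond that it is conjugated with.

Counted from the complex of the two partners, the energies are electronic, at B3LYP-D3(BJ)/def2-SVP in the gas phase; how far a bond has come is measured by the share made of its change in Wiberg bond order from end to end of the path. 9.7 kcal/mol is the barrier, -11.3 kcal/mol the reaction energy. The saddle point has O2-C3 at 2.04 Å (bond order 0.25) and C4-O1 at 1.94 Å (bond order 0.30). There the two forming bonds have come 29% of their way on the mean; in its class, 91 steps computed alike, the median is 24% and eight of ten lie between 21% and 31%: this step lies inside that span. Up to a reaction energy of -23.1 kcal/mol, their median, these steps make up the more downhill half, with saddle points at a median of 23%; the other half at 27%: in this class the bonds have come less far at the saddle points of the more downhill steps; this step is of the less downhill half. Three classes computed alike, in the order of their median reaction energies, each with that median and with the median of how far the bonds have come at its saddle points: 151 steps of the kind a 1,3-dipolar cycloaddition of a nitrile imine to an alkyne: -107.7 kcal/mol, 15%; this step's own class, 91 steps: -23.1 kcal/mol, 24%; 144 steps of the kind a loss of carbon dioxide from a 1,3,4-oxathiazol-2-one to a nitrile sulfide: +8.4 kcal/mol, 62%. Within 7 points of the median of this step's class: there lie eight of ten or more of its steps, and so much a next step of the class has to allow for; less far the more downhill that next step is.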